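`CCOC(=O)/[CH:3]=[CH:8]/[O:2][CH2:7][C:5]#[CH:6]>>CCOC(=O)[C@H:3]([CH:6]=[C:5]=[CH2:7])[CH:8]=[O:2]`

`COC(OC)/[CH:3]=[CH:8]/[O:2][CH2:7][C:5]#[CH:6]>>COC(OC)[C@@H:3]([CH:6]=[C:5]=[CH2:7])[CH:8]=[O:2]`

The two reactions shown share their class: either one, taken from left to right as drawn, is a propargyl Claisen-type [3,3]-sigmatropic rearrangement to an allene.

The single change between the two structures is the group on C3: an ethoxycarbonyl group in the ethoxycarbonyl member, a dimethoxymethyl group in the dimethoxymethyl member. On the left-hand side of each reaction stands an open-chain ether. C3 is doubly bonded to C8, C8 carries O2, and O2 is joined to the methylene carbon C7, which bears the alkyne C5-C6 through C5; C6 is the terminal alkyne carbon. On the right-hand side stands a molecule with an allene, C6-C5-C7, and an aldehyde, C8-O2, both attached to the stereocentre C3, which also bears one hydrogen. In both members the right-hand side has the new bond C3-C6, and O2-C7 is lost. C8-O2 is single on the left-hand side and double on the right-hand side, and C3-C8 is double on the left-hand side and single on the right-hand side. C7-C5 is single on the left-hand side and double on the right-hand side, and C5-C6 is triple on the left-hand side and double on the right-hand side. The changed group sits on C3 on both sides, on an atom whose bonds change.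

Either member's reaction energy is a difference between the reactant and the product, each at its lowest located minimum: right-hand side less left-hand side; lower means more negative or less positive, and a lower member is named only where the two differ by more than 1.0 kcal/mol; the four reaction energies are computed at B3LYP-D3(BJ)/def2-SVP for the gas phase; reactants and products keep the structures optimised at B3LYP-D3(BJ)/def2-SVP, where their harmonic frequencies are computed as well; free energy is meant at 298.15 K, with each molecule as an ideal gas at 1 atm.

In electronic energy the ethoxycarbonyl member shows a reaction energy of -15.9 kcal/mol, the dimethoxymethyl member one of -25.3 kcal/mol; the two differ by 9.4 kcal/mol, with the dimethoxymethyl member the lower.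

The ethoxycarbonyl member has a reaction energy of -18.2 kcal/mol in free energy, the dimethoxymethyl member one of -25.7 kcal/mol; the two differ by 7.5 kcal/mol, with the dimethoxymethyl member the lower.

The difference, the dimethoxymethyl member's reaction energy less the ethoxycarbonyl member's, is what a formal exchange would cost or give: the dimethoxymethyl member's reaction forwards together with the ethoxycarbonyl member's backwards.

The shifts from electronic energy to free energy are -2.3 kcal/mol (the ethoxycarbonyl member) and -0.4 kcal/mol (the dimethoxymethyl member); that takes the difference from -9.4 kcal/mol to -7.5 kcal/mol: a change of 1.9 kcal/mol.

The count for this class covers 79 pairs built from 54 reactions: by size, reaction energies shift by 1.2 kcal/mol in the median and differences change by 0.9 kcal/mol; eight in ten differences change by no more than 1.5 kcal/mol; for the 69 pairs that can be ranked in electronic energy, the ranking in free energy is the same in 67, reversed in none and too close to call in 2; that count includes this pair.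

If the pair is a new one of this class, the difference in electronic energy is kept as the estimate in free energy, with 1.5 kcal/mol either way covering eight cases out of ten; the ranking is kept in 67 of 69 ranked pairs; for a single reaction energy the median shift is 1.2 kcal/mol, above the difference's 0.9 kcal/mol yet under two times that; the accuracy of the harmonic treatment is not what these counts test.

In this pair the difference changes by 1.9 kcal/mol, outside the rule's 1.5 kcal/mol; the dimethoxymethyl member stays the lower member, in electronic energy and in free energy.

How often such an estimate holds was counted on some computed cases of the class; for further cases it may hold less often.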